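`C[C:7]([CH3:4])=[CH:9][CH-:10][N+:6]#[C:1]c1cccc([N+](=O)[O-])c1`

The bonds you have to make and break are H4-C1 and H4-C4, and you can read both off the drawing: `C[C:7]([CH3:4])=[CH:9][CH-:10][N+:6]#[C:1]c1cccc([N+](=O)[O-])c1>>C[C:7](=[CH2:4])/[CH:9]=[CH:10]\[N:6]=[CH:1]\c1cccc([N+](=O)[O-])c1`. The step drawn here, read from left to right, is a [1,6] shift of hydrogen from a methyl group, cis to the dipole on the far carbon of the vinyl group, to the nitrile carbon of a C-vinyl nitrile ylide, giving a 2-azatriene.

Start with the reactant. What do you see at the nitrogen? N6 carries a formal positive charge and a triple bond to C1, and its other neighbour is C10, which bears one hydrogen and a formal negative charge. What sits on C1? A phenyl ring with a nitro group in the meta position. From C10 the chain runs to C9, and C9 is joined by a double bond to C7. C7 holds two methyl groups. C4 is the carbon of one of them, and H4 is one of its three hydrogens.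

Now the product. Where does H4 end up? H4 passes from C4 to C1, and C1 then bears the former H4, the aryl ring and a double bond to N6. What remains at C4? A methylene end: C4-C7 rises to a double bond. C7-C9 drops to a single bond, and C9-C10 rises to a double bond. Across C9-C10 the product is drawn with C7 and N6 cis, and across the double bond at C1 the aryl ring stands trans to C10. The formal charges on N6 and C10 appear nowhere in the product.

All barriers rest on electronic energies from B3LYP-D3(BJ)/def2-SVP; each barrier stands above the reactant at its lowest located minimum; every structure stays as optimised in the gas phase; a solvent model changes the energy alone. The barrier of this step is 13.8 kcal/mol in a conductor-like polarizable continuum model of acetonitrile, 14.3 kcal/mol in the SMD (solvation model based on density) continuum model of acetonitrile, and the shift is +0.5 kcal/mol. Looking at all 166 counted steps of this class, eight of ten shifts lie from +0.5 kcal/mol to +0.8 kcal/mol, around a median of +0.6 kcal/mol; this step is one of the counted; it lies at the lower edge of that span. With a further step of the class in view, add 0.6 kcal/mol to the value in the conductor-like model of acetonitrile, and the result estimates that step's barrier in the SMD model of acetonitrile; the margin on that is 0.2 kcal/mol, the farthest that the span runs from its median; the margin is as wide as the shift scatters in the class and says nothing of a model's accuracy. For the step at hand, 13.8 kcal/mol plus 0.6 kcal/mol gives 14.4 kcal/mol, and the calculation in the SMD model of acetonitrile has 14.3 kcal/mol, and that leaves 0.1 kcal/mol, inside the margin; without the 0.6 kcal/mol of the rule the gap is 0.5 kcal/mol.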